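Notes to self on one hydrogen elimination, forecast against calculation. What the forecaster could see: the structures of both sides, the list of bonds that change, the level and the medium. What it could not see: any number of the calculation, be it a length, a bond order, a charge or an energy.

The structures come before anything else. The reactant is `C[C@@H]1C[C@@H:5]1[C@@H:3](C)O`, a cyclopropane that carries a methyl group on one ring carbon and, on the ring carbon C5, a side chain. The side-chain carbon C3 holds a methyl group, a hydroxyl group and the hydrogen H3; C5 holds the hydrogen H5. The products are `C[C@@H]1C/[C:5]1=[C:3](/C)O` and `[H][H]`. Reading the two sides against each other, C3-H3 breaks, C5-H5 breaks, H3-H5 forms, and C3-C5 rises to a double bond. The four reacting atoms make a ring of four at the saddle point.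

Now the forecast, retold briefly. The forecaster reasoned that taking two hydrogens off neighbouring saturated carbons through a four-membered arrangement should be among the hardest unimolecular steps. It reasoned that the orbital match in such a small ring would be poor, and that the new bond between the hydrogens could form only once both had moved off their carbons. The forecaster thought the hydroxyl group on C3 would help somewhat, since it could take up positive character at C3 while H3 left with hydride character. The forecaster argued that the three-membered ring at C5 would work against the step, because the bond from C5 to H5 should be a strong one. On energy grounds the forecaster expected a costly reaction, so it expected a transition state that looks like the products. From that the forecaster inferred that H3 and H5 should sit close to their final distance. It also expected C3-H3 to be clearly stretched, and the barrier to be very high.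

The data set of Grambow, Pattanaik and Green gives the saddle point and the energies at B97-D3/def2-mSVP: electronic energies in the gas phase, each side as the set optimised it, the molecules of a side together as one complex. Ours, at B3LYP-D3(BJ)/def2-SVP on the set's geometries, are the bond orders (Wiberg, IAO basis), the IAO charges and any energy named at that level. The set checked that the motion of the imaginary mode fits the bonds that change, and it reports no path followed down from the saddle point.

Geometry next, one changing bond after another. In the reactant the calculation gives C3-H3 measuring 1.11 Å in the reactant and C5-H5 measuring 1.09 Å. The saddle point shows 1.04 Å for H3-H5 and 1.88 Å for C3-H3 and 1.45 Å for C5-H5 at the transition state. For reference on the new bond, the calculation gives H3-H5 measuring 0.75 Å in the products' complex. Setting the two carbon-hydrogen bonds side by side: C3-H3 at the transition state, 1.88 Å, is longer than C5-H5, 1.45 Å. The bond orders speak to the same pair: the bond order of C5-H5 at the transition state, 0.36, is larger than that of C3-H3, 0.20. The new bond comes with an H3-H5 bond order of 0.38 at the transition state, and the carbon-carbon bond with a C3-C5 bond order of 1.08.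

How far has each bond come? In shares of the change: C3-H3 has made 78% of its change in bond order, and C5-H5 has made 62% of its change in bond order. For the hydrogen pair, H3-H5 has made 37% of its change in bond order. Comparing the hydrogen pair with the bond at the hydroxyl-bearing carbon: at the transition state, H3-H5 is less advanced than C3-H3. Averaged, the three forming and breaking bonds have made 59% of their change in bond order on average at the transition state. The calculation also gives a synchronicity of 0.81 at the transition state, and the mode at the saddle point has a single imaginary frequency of 2362i cm-1.

What about the hydride character? The charges are worth writing down here. In the reactant the calculation finds a charge of 0.09 e on H3 in the reactant and a charge of 0.12 e on C3. At the saddle point it finds a charge of -0.27 e on H3 at the transition state and a charge of 0.42 e on C3. On the ring side the saddle point has a charge of -0.37 e on C5 and a charge of 0.18 e on H5.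

Energies. The calculation gives a barrier of 107.4 kcal/mol above the reactant. Between the two sides it gives a reaction energy of 31.2 kcal/mol. For the way back it gives a reverse barrier of 76.2 kcal/mol above the products' complex.

Verdicts, item by item. On the height of the climb: the blind forecast of 112.0 kcal/mol for the barrier came out 4.6 kcal/mol too high. On the hydrogen pair: the blind forecast of 0.95 Å for H3-H5 at the transition state came out 0.09 Å too short, which counts as a hit. On the bond at the hydroxyl-bearing carbon: the forecast of 1.55 Å for C3-H3 came out 0.33 Å too short. On the look of the saddle point: the blind forecast that the transition state would be late does not hold: the transition state is central.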